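Question: for the addition of dihydrogen to `[O:6]=[C:2](O)[C:8]#[C:1]O` that gives `OC=C=C(O)O`, what would one forecast from the structures alone for the barrier, for the lengths of the two forming bonds and for the position of the transition state, and what does the calculation return on each item?

On seeing the structures, the forecaster thought of a transfer of both hydrogen atoms to the two ends of a conjugated chain. The chain can be read off the drawing: C1 is joined to C8 by a triple bond, C8 is joined to C2, and C2 carries the carbonyl oxygen O6. The labelled reaction is `O[C:1]#[C:8][C:2](O)=[O:6].[H][H]>>O[CH:1]=[C:8]=[C:2](O)[OH:6]`. C1-Ha forms, O6-Hb forms and Hb-Ha breaks. The reacting atoms C1, C8, C2, O6, Hb and Ha make up a ring of six atoms at the transition state.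

The forecaster reasoned that the hydrogen molecule would be split unevenly, with Hb expected to go to the oxygen like a proton and Ha expected to go to the carbon like a hydride. It reasoned that the polarised carbonyl oxygen should help the proton-like transfer, while the hydroxyl group on C1 should make that carbon a less willing acceptor of hydride. The forecaster argued that splitting the hydrogen molecule with no metal at hand should be costly. It thought that the linear alkyne would have to bend at C1 and C8 to close the ring, and that this should add to the cost. The forecaster concluded that the barrier should be high, though it expected a value below that of an addition across one pi bond alone.

On the geometry, the forecaster pictured a hydrogen molecule that would be stretched but would still hang together at the saddle point. It reasoned that the oxygen-hydrogen contact should be the shorter of the two new contacts, since it judged the proton-like transfer to be the more advanced component. The carbon-hydrogen contact was expected to be the longer one. The forecaster reasoned that an energy-releasing reaction with a high barrier should place the transition state midway between the complex and the product.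

Now to the computed structure. To name the two molecules, partner A is `[H][H]`, which bears Ha and Hb, and partner B is `[O:6]=[C:2](O)[C:8]#[C:1]O`, which bears C1, C2, O6 and C8. The optimised saddle point has a single imaginary frequency of 1369i cm-1. On the carbon side it shows C1-Ha at 1.58 Å at the transition state, and on this distance the forecast of 1.55 Å for C1-Ha is 0.03 Å shorter than the calculated value and counts as a hit. On the oxygen side the same structure has O6-Hb at 1.30 Å. The forecast of 1.35 Å for O6-Hb is 0.05 Å longer than the calculated value and counts as a hit. Between the two hydrogen atoms, the path starts with Hb-Ha at 0.76 Å at the reactant end of the path and reaches Hb-Ha at 0.98 Å at the transition state.

The next question is how high the saddle point lies. As a convention, unless something else is named, an energy here is an electronic energy at ωB97M-V/def2-TZVP on geometries from B3LYP-D3(BJ)/def2-SVP in the gas phase, and a barrier is counted from the complex of the two partners. Splitting the climb between the two molecules, the electronic distortion energy of partner A at B3LYP-D3(BJ)/def2-SVP in the gas phase, 13.1 kcal/mol, is smaller than that of partner B, 29.2 kcal/mol. Set against these two costs is an electronic interaction energy of -6.3 kcal/mol between the two distorted partners at the transition state at B3LYP-D3(BJ)/def2-SVP in the gas phase. Counted from the free molecules, the calculation finds a barrier in electronic energy above the separated molecules at B3LYP-D3(BJ)/def2-SVP in the gas phase that comes to 35.9 kcal/mol. From the complex, the climb comes out as a barrier in electronic energy above the complex of the two partners at ωB97M-V/def2-TZVP//B3LYP-D3(BJ)/def2-SVP in the gas phase that comes to 43.0 kcal/mol. As to its height, the blind forecast of 40.0 kcal/mol for the barrier in electronic energy above the complex of the two partners at ωB97M-V/def2-TZVP//B3LYP-D3(BJ)/def2-SVP in the gas phase lies 3.0 kcal/mol under the calculated value. The step as a whole has a reaction energy in electronic energy between the minima at the two ends of the path at ωB97M-V/def2-TZVP//B3LYP-D3(BJ)/def2-SVP in the gas phase that comes to -16.2 kcal/mol.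

What remains is where on the path the saddle point stands. For this, the bond orders are of Wiberg's kind, in the IAO basis and the charges are IAO charges, at B3LYP-D3(BJ)/def2-SVP. For the carbon-hydrogen bond, C1-Ha has covered 35% of the way to its product bond order at the transition state, and for the oxygen-hydrogen bond, O6-Hb has covered 45% of the way to its product bond order. In the hydrogen molecule itself, Hb-Ha has covered 53% of the way to its product bond order. On average the three forming and breaking bonds stand at 44% of their change in bond order. Regarding the position, the blind forecast that the transition state would be central holds: the saddle point is central.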